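What exactly is the barrier of this step, when one saddle point can be quoted as several numbers?

Let us begin with the structures, since every number belongs to them. Here is the step as drawn: `C[C:5]#[N+:9][O-:4].C[C:3](c1ncco1)=[O:8]>>C[C:5]1=[N:9][O:4][C@@:3](C)(c2ncco2)[O:8]1`. On the left, C5 carries a methyl group and is triple-bonded to N9, which bears a positive formal charge. N9 is joined to O4, which bears a negative formal charge. In the partner, the carbonyl carbon C3 carries a methyl group and a five-membered ring holding one nitrogen and one oxygen, and its double bond goes to O8. Two bonds form, C5-O8 and O4-C3, while C5-N9 drops to a double bond and O8-C3 drops to a single bond. The product holds a ring of five atoms: C5, N9, O4, C3 and O8.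

The step drawn here, read from left to right, is a 1,3-dipolar cycloaddition of a nitrile oxide to a carbonyl group.

How high is the saddle point on this path? And where does it stand as we pass from one kind of energy to the next? Keep in mind that all the values below describe one and the same saddle point. A barrier is complete only when its kind of energy, its zero, its level and its medium stand beside it.

To begin, what follows is electronic energy at ωB97M-V/def2-TZVP on geometries from B3LYP-D3(BJ)/def2-SVP in the gas phase wherever nothing else is named, with each barrier counted from the separated molecules. The bare electronic energy of the saddle point yields a barrier of 11.1 kcal/mol in electronic energy above the separated molecules at ωB97M-V/def2-TZVP//B3LYP-D3(BJ)/def2-SVP in the gas phase.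

Now we climb the ladder one rung at a time. The next rung holds a barrier of 11.9 kcal/mol in electronic energy with zero-point energy above the separated molecules at ωB97M-V/def2-TZVP//B3LYP-D3(BJ)/def2-SVP in the gas phase.

The enthalpy of activation is the enthalpy of the transition state minus that of the separated reactants, which brings the thermal energy of the molecules into the comparison alongside their zero-point energy. For this step the calculation reports a barrier of 11.3 kcal/mol in enthalpy above the separated molecules at ωB97M-V/def2-TZVP//B3LYP-D3(BJ)/def2-SVP in the gas phase.

Free energy is the following rung, and here we find a barrier of 23.8 kcal/mol in free energy (harmonic, 1 atm) above the separated molecules at ωB97M-V/def2-TZVP//B3LYP-D3(BJ)/def2-SVP in the gas phase. Going from electronic energy to free energy (harmonic, 1 atm) at B3LYP-D3(BJ)/def2-SVP in the gas phase raises the barrier, counted from the separated molecules, by 12.7 kcal/mol.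

The free energy still leaves a choice in how the low modes are handled. A different treatment of those modes brings a barrier of 24.3 kcal/mol in free energy (low modes after Grimme, 1 atm) above the separated molecules at ωB97M-V/def2-TZVP//B3LYP-D3(BJ)/def2-SVP in the gas phase.

The last choice is the standard state. With the harmonic treatment, the other standard state brings a barrier of 21.9 kcal/mol in free energy (harmonic, 1 M) above the separated molecules at ωB97M-V/def2-TZVP//B3LYP-D3(BJ)/def2-SVP in the gas phase. With the low modes treated as before, the same choice brings a barrier of 22.4 kcal/mol in free energy (low modes after Grimme, 1 M) above the separated molecules at ωB97M-V/def2-TZVP//B3LYP-D3(BJ)/def2-SVP in the gas phase.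

That leaves the far end of the path, the ring of five atoms. The path ends with a reaction energy of -31.4 kcal/mol in electronic energy between the minima at the two ends of the path at ωB97M-V/def2-TZVP//B3LYP-D3(BJ)/def2-SVP in the gas phase. The calculation also reaches a reaction energy of -20.8 kcal/mol in electronic energy between the minima at the two ends of the path at B3LYP-D3(BJ)/def2-SVP in the gas phase.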